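On the left of `CC/[CH:1]=[CH:6]/[O:7][CH2:8]/[CH:5]=[CH:2]/C>>CC[C@@H:1]([C@@H:2](C)[CH:5]=[CH2:8])[CH:6]=[O:7]` stands an ether whose oxygen, O7, carries two unlike arms. One arm is an alkene bonded to oxygen through C6: C6 bears one hydrogen and is double-bonded to C1, and C1 bears one hydrogen and an ethyl group. The other arm begins with the methylene carbon C8, joined to C5; C5 is double-bonded to C2, and C2 bears one hydrogen and a methyl group.

Which two atoms can join? Walk along the chain from C1 through C6, O7, C8 and C5 to C2, and six atoms are counted. Its two ends, C1 and C2, are the alkene carbons that hold the ethyl and the methyl group, and they are the pair that the product shows bonded.

Which bonds have to change to reach the product? C1-C2 forms and O7-C8 breaks. C6-O7 rises to a double bond, and C1-C6 drops to a single bond. On the other side of the chain, C8-C5 rises to a double bond, and C5-C2 drops to a single bond.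

What becomes of the oxygen? O7 starts between two carbons, C6 and C8, and ends bonded to C6 alone, as the oxygen of an aldehyde group.

What does the product hold at its new bond? C1 carries the ethyl group, the aldehyde group and one hydrogen. C2 carries the methyl group, a vinyl group made of C5 and C8, and one hydrogen. The ethyl and methyl groups stay on the carbons where they began, and C1 and C2 are drawn as two neighbouring stereocentres.

What shape do the reacting atoms take on the way there? At the transition state in the calculation, the six reacting atoms form a ring, and its shape is a boat.

Each number in a solvent rests on single points at the gas-phase geometries, in electronic energy at B3LYP-D3(BJ)/def2-SVP, and is set against the gas phase; the barrier is counted from the minimum at the reactant end of the path; up to 0.5 kcal/mol counts as about the same. The calculation gives this rearrangement a barrier of 29.6 kcal/mol in the gas phase. In acetonitrile the conductor-like model lowers the barrier by 2.0 kcal/mol and SMD lowers it by 1.2 kcal/mol. In toluene the conductor-like model lowers the barrier by 1.0 kcal/mol and SMD lowers it by 0.4 kcal/mol: the second counts as about the same as in the gas phase. Of the two solvents in the conductor-like model, acetonitrile gives the lower barrier, by 1.0 kcal/mol.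

By charge is meant the IAO charge. The labelled atoms are the six chain atoms C1, C6, O7, C8, C5 and C2 as drawn; at them C1-C2 forms, O7-C8 breaks, C6-O7 rises to a double bond, C8-C5 rises to a double bond, C1-C6 drops to a single bond and C5-C2 drops to a single bond. At the transition state the labelled atoms bear 0.20 e more charge, signs aside, than at the reactant end of the path. Of every 100 steps computed alike whose labelled atoms bear over 0.10 e more charge, signs aside, at the transition state, acetonitrile in the conductor-like model lowers the barrier in 64, leaves it about the same in 20 and raises it in 16: this step is one of the 64 with the lower barrier; in SMD acetonitrile lowers this step's barrier.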